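Seeing the two structures, the forecaster thought at once of the six-membered ring and the ester group on it. The step as drawn is `COC(=O)[c:9]1[n:3][n:7][cH:6][n:10][n:5]1.C[Si](C)(C)[C:2]#[CH:4]>>COC(=O)[C@@:9]12[N:3]=[N:7][C@@H:6]([N:10]=[N:5]1)[CH:4]=[C:2]2[Si](C)(C)C`. As drawn, from left to right, this step is a Diels-Alder reaction of an azine with an alkyne. Partner A is `COC(=O)[c:9]1[n:3][n:7][cH:6][n:10][n:5]1`, which bears N3, N5, C6, N7, C9 and N10, and partner B is `[CH:4]#[C:2][Si](C)(C)C`, which bears C2 and C4. In the ring, C9 carries the ester group and C6 a hydrogen, and the two carbons are joined through two nitrogen atoms on either side. On the alkyne, C2 carries the trimethylsilyl group and C4 a hydrogen. Two new bonds form, C9-C2 and C6-C4. The drawn product is bicyclic: C9 and C6 are linked by two bridges of two nitrogen atoms each, and by a third bridge made of C2 and C4.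

The forecaster reasoned that the ester group would lower the unoccupied orbital of the ring and speed the step. It expected less help from the alkyne. The silyl group should be only a mild donor, and the triple bond should be held linear and stiff. The forecaster expected a barrier set by these two influences acting against each other.

The two contacts called for a separate argument. The forecaster mistook C9 for the most electrophilic ring carbon, which is C6, across the ring from the ester group, and reasoned that C2 should be the more nucleophilic alkyne carbon. On that premise, the electronic pull would favour the contact between C9 and C2. The forecaster judged that the ester group and the trimethylsilyl group would press on that same contact. It reasoned that this pressure should outweigh the electronic pull while the bonds are still long. It expected C6-C4 to be the shorter bond and C9-C2 the longer one. The forecaster pictured a transition state in the middle of the path, with both contacts short of their final lengths.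

The calculation locates a saddle point with a single imaginary frequency of 443i cm-1. How close do the two carbon pairs stand there? The optimised structure has C9-C2 at 2.38 Å at the transition state. The forecast of 2.32 Å for C9-C2 proved 0.06 Å too short, which counts as a hit. The second contact comes out with C6-C4 at 2.07 Å. The forecast of 2.18 Å for C6-C4 proved 0.11 Å too long, which counts as a hit. For reference, the adduct has C9-C2 at 1.50 Å at the product end of the path and C6-C4 at 1.49 Å.

Lengths alone leave open how far the bonding has gone. By bond order is meant the Wiberg bond order in the IAO basis, by charge the IAO charge, at B3LYP-D3(BJ)/def2-SVP. The new contacts carry a bond order of 0.25 for C9-C2 at the transition state and a bond order of 0.37 for C6-C4. In the product, N3-N7 and N5-N10 are drawn as double bonds, and C2-C4 is drawn double where the alkyne has it triple. At the transition state the calculation has a bond order of 1.60 for N3-N7 at the transition state, a bond order of 1.59 for N5-N10 and a bond order of 2.50 for C2-C4. Over the whole path, along the path the bonds change in one stage, with a synchronicity of 0.81 at the transition state. Measured against the two ends, C9-C2 has made 24% of its change in bond order at the transition state, and C6-C4 has made 36% of its change in bond order. The two forming bonds have made 30% of their change in bond order on average. The blind forecast that the transition state would be central does not hold: this is an early transition state.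

Next come the frontier orbitals of the two partners. The gap from the HOMO of partner B to the LUMO of partner A at B3LYP-D3(BJ)/def2-SVP, 4.1 eV, is smaller than the gap from the HOMO of partner A to the LUMO of partner B at B3LYP-D3(BJ)/def2-SVP, 7.3 eV. The charges at the saddle point give a companion figure: partner B has given up 0.13 e of charge at the transition state, and partner A has taken up 0.13 e of charge at the transition state.

The energies remain. The setting, unless another is named: electronic energy, ωB97M-V/def2-TZVP//B3LYP-D3(BJ)/def2-SVP, the gas phase, with a barrier measured from the complex of the two partners. The step as a whole comes to a reaction energy of -31.3 kcal/mol between the minima at the two ends of the path, in electronic energy at ωB97M-V/def2-TZVP//B3LYP-D3(BJ)/def2-SVP in the gas phase. The cost of reaching the saddle point divides into distortion and interaction: the 18.1 kcal/mol of electronic energy to distort partner A, the 13.2 kcal/mol of electronic energy to distort partner B and the electronic interaction energy of -22.8 kcal/mol between them add up to the barrier of 8.5 kcal/mol in electronic energy above the separated molecules at B3LYP-D3(BJ)/def2-SVP in the gas phase. On the setting named for this text, the climb comes out as a barrier that comes to 22.8 kcal/mol above the complex of the two partners, in electronic energy at ωB97M-V/def2-TZVP//B3LYP-D3(BJ)/def2-SVP in the gas phase. The blind forecast of 24.0 kcal/mol for the barrier in electronic energy above the complex of the two partners at ωB97M-V/def2-TZVP//B3LYP-D3(BJ)/def2-SVP in the gas phase proved 1.2 kcal/mol too high, which counts as a hit.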